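`CC(C)[C:7]#[C:8][CH2:2][O:5][S@:9](=O)c1ccccc1`

The bonds C7-S9 and C2-O5, one to be made and one to be broken, stand in the reaction as drawn: `CC(C)[C:7]#[C:8][CH2:2][O:5][S@:9](=O)c1ccccc1>>CC(C)[C:7](=[C:8]=[CH2:2])[S@@:9](=O)(c1ccccc1)=[O:5]`. As drawn, from left to right, this step is a [2,3] rearrangement of a propargyl sulfinate to an allenyl sulfone. The reactant is a neutral molecule, an ester of benzenesulfinic acid with a propargylic alcohol. Its sulfur atom S9 carries a phenyl ring, one oxo oxygen and the ester oxygen O5, and it is drawn with a defined configuration. O5 links S9 to the methylene carbon C2, which bears two hydrogens and is joined to the alkyne carbon C8. The triple bond runs from C8 to C7, and C7 carries an isopropyl group. The product is a neutral isomer of the reactant, a phenyl sulfone whose other substituent on sulfur is an allene. In it, S9 has four partners: the phenyl ring, two oxo oxygens, one of which is O5, and C7. The allene is the three-carbon chain of C7, C8 and C2, with C8 in the middle, doubly bonded to both neighbours. C2 is a terminal methylene end with its two hydrogens, and C7 holds the isopropyl group and S9. C7-S9 is the new bond, a single bond between carbon and sulfur. C2-O5 is lost, and C2 has no bond to any oxygen in the product. O5-S9 rises to a double bond. C8-C2 rises to a double bond. C7-C8 is drawn triple in the reactant and double in the product. One set of geometries, optimised at B3LYP-D3(BJ)/def2-SVP, serves both levels; all energies are electronic energies in the gas phase; a reaction energy is the difference between the reactant and the product, each at its lowest located minimum. For this step the calculation gives a reaction energy of -9.0 kcal/mol at M06-2X/def2-TZVP and of -12.0 kcal/mol at ωB97M-V/def2-TZVP, a shift of -3.0 kcal/mol. Over 78 counted steps of this class, the median shift is -3.1 kcal/mol and eight of ten fall between -3.6 kcal/mol and -2.5 kcal/mol; this step, one of those counted, lies inside that span. With a further step of this class in hand, take 3.1 kcal/mol off the value at M06-2X/def2-TZVP, and the result estimates that step's reaction energy at ωB97M-V/def2-TZVP; 0.6 kcal/mol is the margin, that span's farthest reach from its median; the margin tells how well the one level can stand in for the other in this class, not how accurate either is. On this step: -9.0 kcal/mol less 3.1 kcal/mol gives -12.1 kcal/mol; at ωB97M-V/def2-TZVP the calculation gives -12.0 kcal/mol, a gap of 0.1 kcal/mol, inside the margin.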